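`C=[C:6]1N[NH:1][CH2:8][O:3]1`

Which bonds have to be made and which broken among N1, C6, O3 and C8 in `C=[C:6]1N[NH:1][CH2:8][O:3]1>>[O:3]=[CH2:8].C=[C:6]1N[NH:1]1`? What changes in this step is this: a carbon-nitrogen bond forms, a carbon-nitrogen bond breaks, a carbon-oxygen bond breaks and a carbon-oxygen single bond becomes a double bond; the class of this step holds steps that start from one molecule, taken from two public data sets and computed anew, that share one pattern of such changes with it. Membership goes by the changing bonds and by which of them share an atom, not by what else the molecule bears; the largest member has 10 non-hydrogen atoms.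

Read the drawing with me. The reactant is a five-membered ring of C6, O3, C8, N1 and one unlabelled nitrogen, and that nitrogen links N1 to C6. What sits on these atoms? C6 carries an exocyclic double bond to an unlabelled methylene carbon, and its two ring neighbours are O3 and the unlabelled nitrogen. C8 is a methylene carbon with two hydrogens, placed between O3 and N1. N1 and its nitrogen neighbour bear one hydrogen each. Where does the new single bond go? N1-C6 forms. C6-O3 breaks, and C8-N1 breaks. C8-O3 rises to a double bond. And the reacting atoms? At the saddle point N1, C6, O3 and C8 form a ring of four atoms. What comes out? Two molecules do: formaldehyde, `[CH2:8]=[O:3]`, where O3 is bonded to C8 alone, and `C=[C:6]1N[NH:1]1`, whose new three-membered ring consists of C6, N1 and the unlabelled nitrogen.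

Counted from the minimum at the reactant end of the path: electronic energies, gas phase, geometries from B3LYP-D3(BJ)/def2-SVP throughout. 75.7 kcal/mol at B3LYP-D3(BJ)/def2-SVP, 76.9 kcal/mol at ωB97M-V/def2-TZVP: this step's barrier moves by +1.2 kcal/mol between the two. Among the 128 steps of its class computed alike the median move is +1.0 kcal/mol; between -1.4 kcal/mol and +4.9 kcal/mol lie eight of ten: this step lies inside that span. Here the allowance outweighs the class's median move, +1.0 kcal/mol; take the barrier at B3LYP-D3(BJ)/def2-SVP of a next step computed alike and add the median of its class; the barrier at ωB97M-V/def2-TZVP should lie within 3.9 kcal/mol of that: it held in eight of ten or more of these steps. This step itself: 75.7 kcal/mol at B3LYP-D3(BJ)/def2-SVP against 76.9 kcal/mol at ωB97M-V/def2-TZVP, 1.2 kcal/mol apart; with the median added 76.7 kcal/mol, 0.2 kcal/mol apart: within the allowance. The 128 steps counted include this step.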